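Look at what sits on the reacting atoms in `C[C:1]#[CH:5].C1CO[BH:8]O1>>C[C:1](=[CH2:5])[B:8]1OCCO1`. C1 carries a methyl group, C5 carries one hydrogen, and a triple bond joins the two carbons. And B8? It carries the hydrogen H8 and two oxygens, and those oxygens tie it into a five-membered ring with two carbons.

Now read across to the right-hand side. B8 stands on C1, the carbon with the methyl group, and the former H8 stands on C5, which is now a methylene end. So C1-B8 forms, C5-H8 forms and B8-H8 breaks, while C1-C5 is drawn triple on the left and double on the right.

As drawn, from left to right, this step is a hydroboration of an alkyne by a free monomeric borane, boron and hydrogen adding to one side over four centres.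

What do you want to know about this step? How high is its barrier, what is its reaction energy, and how far do these numbers differ from level to level on one set of structures?

Where do those structures come from? The saddle point and the minima on both sides were optimised at B3LYP-D3(BJ)/def2-SVP, and every other level you meet in this case is a single point on those geometries.

The level is B3LYP-D3(BJ)/def2-SVP in the gas phase, the energies are given in electronic energy and a barrier is counted from the separated molecules, unless something else is named.

Start at the geometry's own level. For the climb to the saddle point, the calculation finds a barrier that comes to 31.6 kcal/mol in electronic energy above the separated molecules at B3LYP-D3(BJ)/def2-SVP in the gas phase. The step as a whole comes out with a -50.2 kcal/mol reaction energy in electronic energy between the separate, relaxed molecules of the two sides at B3LYP-D3(BJ)/def2-SVP in the gas phase.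

Now take the basis set. What does B3LYP-D3(BJ)/def2-TZVP give on the same structures? The saddle point stands at a barrier that comes to 37.2 kcal/mol in electronic energy above the separated molecules at B3LYP-D3(BJ)/def2-TZVP//B3LYP-D3(BJ)/def2-SVP in the gas phase. Put that beside your starting number: from B3LYP-D3(BJ)/def2-SVP to B3LYP-D3(BJ)/def2-TZVP//B3LYP-D3(BJ)/def2-SVP the barrier, counted from the separated molecules, rises by 5.6 kcal/mol; both barriers are in electronic energy in the gas phase. For the whole step, you now read a -45.7 kcal/mol reaction energy in electronic energy between the separate, relaxed molecules of the two sides at B3LYP-D3(BJ)/def2-TZVP//B3LYP-D3(BJ)/def2-SVP in the gas phase.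

Next, take another functional, again as a single point. What is the answer this time? The calculation arrives at a barrier that comes to 34.8 kcal/mol in electronic energy above the separated molecules at ωB97X-D/def2-TZVP//B3LYP-D3(BJ)/def2-SVP in the gas phase. Set this against the geometry's own level as well: from B3LYP-D3(BJ)/def2-SVP to ωB97X-D/def2-TZVP//B3LYP-D3(BJ)/def2-SVP the barrier, counted from the separated molecules, rises by 3.2 kcal/mol; both barriers are in electronic energy in the gas phase. Last, the two sides of the step are separated by a -47.5 kcal/mol reaction energy in electronic energy between the separate, relaxed molecules of the two sides at ωB97X-D/def2-TZVP//B3LYP-D3(BJ)/def2-SVP in the gas phase.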